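What can I read off the structures of this step, and how far apart do its two reaction energies stand?

Start with the groups on and next to the reacting atoms, in the reaction as drawn: `COC(OC)c1cc[c:6](-[c:4]2[n:3][o:1][c:2](=O)[o:7]2)cc1>>COC(OC)c1cc[c:6]([N:3]=[C:4]=[O:7])cc1.O=[C:2]=[O:1]`. The step drawn here, read from left to right, is a loss of carbon dioxide from a dioxazolone to an isocyanate (the Lossen type).

On the left stands one molecule, `COC(OC)c1cc[c:6](-[c:4]2[n:3][o:1][c:2](=O)[o:7]2)cc1`. Its benzene ring carries a five-membered ring at C6, and the link between the two rings is C6-C4. The five ring atoms are C4, N3, O1, C2 and O7. C4 stands between N3 and O7 in that ring, and C2 stands between O1 and O7, where it also bears a carbonyl oxygen outside the ring. N3 and O1 are bonded to each other and carry no other group beyond the ring. Across the benzene ring from C6, in the para position, sits a dimethoxymethyl group: one carbon bearing two methoxy groups and a hydrogen.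

On the right stand two molecules. One is `COC(OC)c1cc[c:6]([N:3]=[C:4]=[O:7])cc1`, where C6 carries N3, and N3, C4 and O7 form a chain with two double bonds. The other is carbon dioxide, `O=[C:2]=[O:1]`, which contains C2, O1 and the former carbonyl oxygen.

One bond is new on the product side: C6-N3. Three bonds are gone: C6-C4, N3-O1 and C2-O7. C4-O7 rises to a double bond, and O1-C2 rises to a double bond.

A reaction energy here is the product side's energy less the reactant side's, taken between the separate, relaxed molecules of the two sides; the level is B3LYP-D3(BJ)/def2-SVP in the gas phase, for geometries and harmonic frequencies too; throughout this class one molecule becomes two; free energies are for ideal gases at 298.15 K, each species at 1 atm. This step has an electronic reaction energy of -40.8 kcal/mol; in free energy it stands at -54.9 kcal/mol: a correction of -14.1 kcal/mol. -12.6 kcal/mol is the entropy term by itself: splitting one molecule into two trades vibration for translation and rotation; zero-point energy and thermal enthalpy make up the other -1.5 kcal/mol of the correction. For the 8,144 computed steps of whatever class in which one molecule becomes two, the largest with 24 non-hydrogen atoms, the middle one of the corrections is -15.1 kcal/mol; four in five stay between -17.1 kcal/mol and -13.3 kcal/mol; where no class is known, take 15.1 kcal/mol off the electronic reaction energy and keep a margin of 2.0 kcal/mol. The margin is too narrow for some kinds of splitting, though, which take off about 18 kcal/mol. Counting this class alone, 256 steps give a median correction of -14.1 kcal/mol, four in five between -14.6 kcal/mol and -13.7 kcal/mol; the step told here stands inside that range. The class's rule gives a further step's reaction energy in free energy as its electronic reaction energy less 14.1 kcal/mol, give or take 0.5 kcal/mol, as far as that range reaches from the median; the margins told here describe the correction's spread, not the reaction energy's accuracy. Worked on this step, the rule by the count of molecules gives -55.9 kcal/mol; computed: -54.9 kcal/mol; 1.0 kcal/mol apart, inside the count's margin of 2.0 kcal/mol. With the class's median, -40.8 kcal/mol less 14.1 kcal/mol, the estimate for this step, -54.9 kcal/mol, meets the computed value to the tenth; here the class's rule comes nearer.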